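Exam question: what path does `[CH:3]1=[CH:4][C@H:8](C2CCC2)O[CH2:9]1` follow as it loses dihydrogen to give `c1coc(C2CCC2)c1`, and where along that path does the transition state lie?

The reactant is built on a five-membered ring that holds one oxygen and four carbons. C8 is bonded to the ring oxygen, to C4 and to a cyclobutyl group, and it bears the single hydrogen H8. C9 stands on the other side of the oxygen. It is bonded to C3, bears two hydrogens, of which H9 is the one that leaves, and carries no carbon substituent. C3 and C4 are joined by the ring's double bond, so each of the two saturated carbons has a doubly bonded carbon as its neighbour. The answer follows the bonds around these atoms, and by bond order is meant the Wiberg bond order in the IAO basis.

What must change can be read from the two ends. The H8-C8 bond breaks, the C9-H9 bond breaks, and the new H8-H9 bond forms. C8-C4 and C3-C9 gain double-bond character, and C4-C3 drops to a single bond. The ring keeps all of its atoms, and the cyclobutyl group stays on C8.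

The step drawn here, read from left to right, is a loss of dihydrogen from a five-membered ring (a 1,4-elimination across the ring).

From the structures alone, the step should be costly. The forecaster reasoned that two strong carbon-hydrogen bonds would have to break almost at once. It reasoned that the H8-H9 bond would be only partly formed at the saddle point and could repay only part of that cost. The forecaster judged that the newly aromatic ring would supply some drive, and it guessed that the step would be close to thermoneutral.

The cyclobutyl group prompted a further thought. The forecaster argued that this group would make C8 tertiary and its bond to H8 weaker than the bond to H9 at C9. It concluded that the substituted carbon should lead, and that the cleavage of H8-C8 should run ahead of the formation of H8-H9. The forecaster inferred a transition state midway between the two ends from the thermoneutral balance and the cyclic geometry. It expected one continuous motion through a single saddle, with no intermediate plateau.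

The path itself can now be followed from the reactant end. Unless something else is named, an energy here is an electronic energy at B3LYP-D3(BJ)/def2-SVP in the gas phase, and a barrier is counted from the minimum at the reactant end of the path.

How many stages does the path have? The blind forecast that the path would run in one stage holds: the path has a single stage.

Where on this path does the transition state lie? The transition state lies at 37% of the stretch of the path in which the bonds change. The three bonds to look at there are those around the two hydrogens, each with its length and its bond order. In the molecule at this transition state, at 37% of the stretch of the path in which the bonds change the electronic energy at B3LYP-D3(BJ)/def2-SVP in the gas phase is 50.1 kcal/mol above the minimum at the reactant end of the path, with H8-H9 at 1.06 Å (bond order 0.42), H8-C8 at 1.52 Å (0.45), C9-H9 at 1.49 Å (0.47).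

Turning to the location of the saddle point, the blind forecast that the transition state would be central holds: judged by how far the bond changes have come, the transition state is central.

The next question is the height of that saddle point. The climb from the reactant end amounts in the calculation to a 50.1 kcal/mol barrier in electronic energy above the minimum at the reactant end of the path at B3LYP-D3(BJ)/def2-SVP in the gas phase. Beside it stands a 53.1 kcal/mol barrier in electronic energy above the minimum at the reactant end of the path at ωB97M-V/def2-TZVP//B3LYP-D3(BJ)/def2-SVP in the gas phase. For the height, the blind forecast of 46.0 kcal/mol for the barrier in electronic energy above the minimum at the reactant end of the path at B3LYP-D3(BJ)/def2-SVP in the gas phase lies 4.1 kcal/mol under the calculated value.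

Do the bonds change together or one after the other? Each bond has its own midpoint on the path. Here H8-C8 is half changed at 37% of the stretch of the path in which the bonds change. For the second carbon-hydrogen bond, C9-H9 is half changed at 38% of that stretch. For the new bond between the two hydrogens, H8-H9 is half changed at 42% of that stretch. The two breaking bonds can also be compared directly at the saddle point: at the transition state, H8-C8 and C9-H9 are about equally far along.

The blind forecast that H8-C8 would change before H8-H9 along the path has the numbers leaning in its favour: they put H8-C8 ahead, though not by enough on every measure for a firm call.

The last thing to look at is the pair of hydrogens and the two ring carbons they are leaving, at a point beyond the saddle. In the calculation, at 91% of the stretch of the path in which the bonds change the electronic energy at B3LYP-D3(BJ)/def2-SVP in the gas phase is 25.8 kcal/mol above the minimum at the reactant end of the path, with H8-H9 at 0.77 Å (bond order 0.91), H8-C8 at 2.06 Å (0.06), C9-H9 at 2.04 Å (0.06).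

At 91% of that stretch the path is not yet at its end: the energy there lies 15.4 kcal/mol above the minimum at the product end of the path. The step carries a 10.4 kcal/mol reaction energy in electronic energy between the minima at the two ends of the path at B3LYP-D3(BJ)/def2-SVP in the gas phase. In electronic energy at this level, the step is more uphill than the forecaster's guess of close to thermoneutral.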